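`[nH]1nc(c2c1[CH2:2][N:3]([CH2:4]2)[C:1](=[O:6])[c:5]1[cH:7]cccn1)NC(=O)c1ccc(C)cc1`

On both sides of this step every bond stays in place: the five-membered ring with N3 between the methylene groups C2 and C4, the fused pyrazole with its second amide, and the pyridine ring on C1. Here is the drawing on our board: `[nH]1nc(c2c1[CH2:2][N:3]([CH2:4]2)[C:1](=[O:6])[c:5]1[cH:7]cccn1)NC(=O)c1ccc(C)cc1`. The moving part is C1-N3, the bond from the carbonyl carbon C1, which bears O6 and C5, to the ring nitrogen N3. The step is a rotation around the carbon-nitrogen bond of a tertiary amide. We mark O6 on the board and watch which methylene group it faces at each stage, with the pyridine ring riding on the far side of C1. The source of both geometries and energies is OrbMol v2, a neural network potential. Before those numbers arrive, we retell a blind forecast made from the drawing and the motion alone.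

The forecaster took C1-N3 as the bond whose partial double-bond character set the barrier, and judged C2 and C4 to be tied back by the ring, with little steric demand. Both were methylene groups on the fused pyrazole, so the two ends looked almost equivalent, separated only by the remote asymmetry of the pyrazole. A simple dialkyl amide served as the reference, and the pyridine ring was taken to compete for the carbonyl's electron demand and pull the barrier down. Crowded out of the carbonyl plane at the start, that ring was pictured conjugating more fully at the saddle, once the nitrogen had left the plane, with its own nitrogen lone pair pointing away from O6. Against this the forecaster set a more demanding carbonyl, a ring that resisted pyramidalisation a little, and a fused unsaturated framework that made N3 a slightly poorer donor, though counting the last on that side was a mistake, since a poorer donor lowers the barrier. On balance the barrier was placed somewhat below that of the simple amide, with N3 pyramidal at the saddle, its lone pair decoupled from the carbonyl, and the axis stretched.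

Now we turn to the calculation. The zero is the starting form, with gas-phase electronic energy, unless said otherwise. We locate a saddle point 18.9 kcal/mol above the start in electronic energy, and alongside it we get a free energy barrier of 18.5 kcal/mol at 298 K (low modes after Grimme). The path was traced from a single initial conformer. The guess of 14.5 kcal/mol for the barrier in electronic energy ended up 4.4 kcal/mol too low. Only one of the two ways over the top was followed.

Let us walk the atoms across the board, torsion by torsion. The side of O6 is held by C4 in the starting form and by C2 in the final form. At the top of the barrier the torsion angle O6-C1-N3-C4 comes to 64°; it is about 0° in the starting form and about 170° in the final form. The torsion angle O6-C1-N3-C2 goes from about -170° in the starting form to -64° at the top of the barrier and to about 0° in the final form. At the top of the barrier both groups on N3 lean toward O6, one on each face of the carbonyl plane.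

Now we write down the bond lengths. C1-N3 is 1.35 Å in the starting form, 1.42 Å at the top of the barrier and 1.35 Å in the final form. On the axis at the transition state the forecaster gave 1.44 Å, which is 0.02 Å too long. The angle sum at N3 reads about 340° at the top of the barrier, against 359° in the starting form and 359° in the final form. C1-O6 comes to 1.21 Å at the top of the barrier, against 1.22 Å in the starting form and 1.23 Å in the final form. C1-C5 stays at 1.51 Å throughout.

Next we look at the pyridine ring on C1. A turn about C1-C5 comes with the motion. The twist about C1-C5 (zero when flat) reads about 10° at the top of the barrier, against about 30° in the starting form and about 30° in the final form.

Finally we set the two ends side by side. End minus start is -0.9 kcal/mol in electronic energy, too little to call one the lower. In free energy at 298 K, end minus start is -0.6 kcal/mol. The potential stands in for ωB97M-V/def2-TZVPD.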